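Student: Which bonds change in this step, and how high is its barrier?

Tutor: Let us begin with the groups around the reacting atoms in the drawn reaction, `CC(C)[C:2](/[CH:8]=[N:6]/C)=[C:4](C)[CH3:5]>>CC(C)/[C:2](=[CH:8]/[NH:6]C)[C:4](C)=[CH2:5]`. N6 bears a methyl group and is doubly bonded to C8, and C8 bears one hydrogen. C8 is joined to C2, which bears an isopropyl group and is doubly bonded to C4. C4 bears two methyl groups: a plain one and C5, the carbon that bears H5.

The step drawn here, read from left to right, is a [1,5] sigmatropic shift of hydrogen from a methyl group, cis to the imine carbon and facing the lone pair of nitrogen, to the nitrogen of a 1-azadiene, giving a dienamine.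

The reactant is an open chain of N6, C8, C2, C4 and C5, with two double bonds in it. H5-C5 breaks and H5-N6 forms. Along the chain, C8-N6 drops to a single bond, C2-C8 rises to a double bond, C4-C2 drops to a single bond, and C5-C4 rises to a double bond. What is new in the product is the dienamine: N6 now bears the former H5, and C5 is a methylene end on C4.

Both barriers are electronic energies in the gas phase, counted from the reactant at its lowest located minimum, on geometries from B3LYP-D3(BJ)/def2-SVP.

24.0 kcal/mol at B3LYP-D3(BJ)/def2-SVP, 25.6 kcal/mol at B3LYP-D3(BJ)/def2-TZVP: this step's barrier moves by +1.6 kcal/mol between the two.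

The moves of 193 steps computed alike in its class have the median +1.8 kcal/mol; between +1.5 kcal/mol and +2.7 kcal/mol fall eight of ten moves: this step lies inside that span.

A next step of this class computed alike: its barrier at B3LYP-D3(BJ)/def2-SVP plus the class's median, give or take 0.9 kcal/mol, is what to expect at B3LYP-D3(BJ)/def2-TZVP: it held in eight of ten or more of these steps.

Taken as it is, this step's barrier at B3LYP-D3(BJ)/def2-SVP misses the one at B3LYP-D3(BJ)/def2-TZVP by 1.6 kcal/mol; the median puts the sum at 25.8 kcal/mol, a distance of 0.2 kcal/mol: within the allowance.

This step is itself among the 193 steps counted.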